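B: How high is the barrier of this step? `c1cc([c:1]c(c1C(F)(F)F)N(C([C@@H]1Nc2ccccc2C1)=O)C[CH:3]=[CH2:6])C(F)(F)F>>C(F)(F)(F)c1[c:1]2c(c(C(F)(F)F)cc1)N(C([C@@H]1Nc3ccccc3C1)=O)C[C@H:3]2[CH2:6]`

A: The reaction is a five-membered ring closure by an aryl radical onto an allyl group.

B: Read the structures for me. What has to change?

A: One new bond forms, C3-C1. C1 is the ring carbon carrying the unpaired electron. One of its neighbours bears a trifluoromethyl group and the other bears the nitrogen. That nitrogen holds the allyl group and an acyl group. C3 is the inner alkene carbon of the allyl group, and C6 is its terminal methylene.

B: And the alkene?

A: C6-C3 falls to a single bond, and in the product the unpaired electron sits on C6.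

B: So the radical centre moves from the aromatic ring to a methylene group outside the new ring. How long is the forming bond at the transition state, and what does the alkene bond measure there?

A: The transition state has a C3-C1 distance of 2.28 Å at the saddle point, beside C6-C3 of length 1.35 Å in the transition structure.

B: What do those bonds measure on either side?

A: The drawn alkene shows C6-C3 of length 1.32 Å at the path's reactant end. The closed ring shows C3-C1 of length 1.53 Å at the path's product end, next to C6-C3 at 1.48 Å at the end of the path.

B: Now the height.

A: For the energies, the scale is gas-phase free energy (1 atm, 298 K, Grimme's treatment of low modes), from the starting minimum. The origin of both geometries and energies is the neural network potential OrbMol v2. The calculation gives the closure a 5.8 kcal/mol barrier. A single initial conformer stands behind the barrier.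

B: And where does the step land?

A: The same calculation assigns it a reaction energy of -26.1 kcal/mol from the first minimum to the last. The potential approximates ωB97M-V/def2-TZVPD.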